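Which bonds have to be made and broken, by their atom labels? Read them off the reaction as drawn: `N[C:4](=[O:5])[CH2:9][CH2:2][CH3:8]>>N[C:4]([OH:5])=[CH2:9].[CH2:8]=[CH2:2]`. In this step a hydrogen-oxygen bond forms, a carbon-carbon bond breaks, a carbon-hydrogen bond breaks, two carbon-carbon single bonds become double bonds and a carbon-oxygen double bond becomes a single bond; the steps of its class, steps that start from one molecule, taken from two public data sets and computed anew, all share this pattern of bonds between the same elements. In the steps of one class the same bonds change and the same ones share an atom; the members have at most 10 non-hydrogen atoms.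

You start from one molecule, butanamide, `N[C:4](=[O:5])[CH2:9][CH2:2][CH3:8]`. What is C4? It is the amide carbon, bearing the amino group and a double bond to O5. From C4 the chain runs through the methylene carbons C9 and C2 to the methyl carbon C8, and H8 is one of the three hydrogens on C8. Which bonds break? C8-H8 breaks at the methyl end, and C9-C2 breaks between the two methylene carbons. Which bond forms? O5-H8 forms, on the carbonyl oxygen. Where do the double bonds go? C4-O5 drops to a single bond, C9-C4 rises to a double bond, and C2-C8 rises to a double bond. At the saddle point the reacting atoms form a ring of six atoms: H8, O5, C4, C9, C2 and C8. What do you have at the end? Two molecules: the enol `[CH2:9]=[C:4](N)[OH:5]`, whose C4 bears the amino group, the hydroxyl group and the methylene carbon C9, and ethene, `[CH2:8]=[CH2:2]`, made of C2 and C8.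

Both barriers are electronic energies in the gas phase, counted from the minimum at the reactant end of the path, on geometries from B3LYP-D3(BJ)/def2-SVP. From B3LYP-D3(BJ)/def2-SVP to ωB97M-V/def2-TZVP this step's barrier goes from 64.7 kcal/mol to 69.0 kcal/mol: by +4.3 kcal/mol. Of its class 32 steps are computed alike: for them that move has a median of +6.4 kcal/mol, and eight of ten lie between +4.3 kcal/mol and +8.1 kcal/mol: this step lies at the lower edge of that span. Take the barrier at B3LYP-D3(BJ)/def2-SVP of a next step computed alike and add the median of its class; the barrier at ωB97M-V/def2-TZVP should lie within 2.1 kcal/mol of that: the sum lay that near in eight of ten or more of the steps counted. Two distances for this step: 4.3 kcal/mol between its barriers at B3LYP-D3(BJ)/def2-SVP and at ωB97M-V/def2-TZVP as they stand, 2.1 kcal/mol once the median is added (71.1 kcal/mol): the latter is within the allowance. This step belongs to the 32 steps counted.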